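`[CH-:6]=[NH2+:4].C/C=C(/C)[CH2:7]C`

Before any energy, ask which bonds have to change. C7-H7 breaks, and both C6-H7 and C6-C7 form. The whole step is `[CH-:6]=[NH2+:4].C/C=C(/C)[CH2:7]C>>C/C=C(/C)[CH:7](C)[CH2:6][NH2:4]`. The small partner `[CH-:6]=[NH2+:4]` carries a formal negative charge on C6 and a formal positive charge on N4. The hydrocarbon `C/C=C(/C)[CH2:7]C` offers the methylene carbon C7, which sits next to the substituted end of its double bond and holds H7. In the product `C/C=C(/C)[CH:7](C)[CH2:6][NH2:4]` the carbon C6 stands between C7 and H7, and N4 is a plain amino nitrogen. At the saddle point C6, C7 and H7 make up a three-membered ring of reacting atoms, while N4 stays outside that ring.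

What has to be known before a barrier can be quoted at all? The convention comes in here: barriers are counted from the separated molecules; unless something else is named they are given in electronic energy, in the gas phase, at B3LYP-D3(BJ)/def2-SVP. The geometries were optimised at B3LYP-D3(BJ)/def2-SVP, and every other level is a single point on those structures.

How far does the number depend on the level named beside it? Which way does each change of level push it, and by how much? Take the level with the same basis set to begin with: set against B3LYP-D3(BJ)/def2-SVP, B3LYP/def2-SVP//B3LYP-D3(BJ)/def2-SVP raises the barrier, counted from the separated molecules, by 6.2 kcal/mol, both in electronic energy in the gas phase. Then comes the remaining level: set against B3LYP-D3(BJ)/def2-SVP, ωB97M-V/def2-TZVP//B3LYP-D3(BJ)/def2-SVP raises the barrier, counted from the separated molecules, by 11.2 kcal/mol, both in electronic energy in the gas phase.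

What, then, are the barriers themselves for this one saddle point? Computed in the same order of levels, with the saddle point and the minima on both sides kept as optimised at B3LYP-D3(BJ)/def2-SVP, the barrier in electronic energy above the separated molecules in the gas phase comes to 10.7 kcal/mol at B3LYP-D3(BJ)/def2-SVP, 16.9 kcal/mol at B3LYP/def2-SVP and 21.9 kcal/mol at ωB97M-V/def2-TZVP.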